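A: On both sides of the step the nitroaryl ring, the carbinol carbon with its hydroxyl group, the six-membered carbon ring and the other hydride on ruthenium stay as they are.

B: The step reads `O=[N+]([O-])c1ccccc1[C@H](O)[C@@H]1CCCC[C:3]1=[O:2].[RuH2:6]<-1<-2(<-[C-]#[O+])<-[P](CC[NH:5]2CC[P]1(C)C)(C)C>>O=[N+]([O-])c1ccccc1[C@H](O)[C@@H]1CCCC[C@@H:3]1[O-:2].[RuH+:6]<-1<-2(<-[C-]#[O+])<-[P](C)(CC[NH:5]1CC[P]2(C)C)C`

A: At the start Ru6 bears carbon monoxide and an amine pincer with two dimethylphosphino arms. At the start the two molecules lie together as one complex.

B: What moves?

A: In the drawing C3-H6 forms while Ru6-H6 breaks. What happens here is a hydride transfer from ruthenium to a carbonyl carbon, which gives an ion pair.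

B: Which method lies behind this?

A: OrbMol v2 (a neural network potential) supplied the coordinates and energies. C3 is the ketone carbon of the six-membered ring, O2 is its oxygen, and H5 sits on N5 of the pincer.

B: The forecaster was given the structures, the type of step, the method and a remark on the start, but no number. The forecaster reasoned that the two hydrides, opposite each other on ruthenium, pushed strongly against one another, leaving H6 loosely held and very electron-rich. It judged that carbon monoxide removed some density, while the electron-donating dimethylphosphino arms kept the centre rich and offered little hindrance. It expected the nearby electron-poor nitroaryl carbinol to activate C3, and H5 and the neighbouring hydroxyl group to hold O2 as charge built there, which promised an easy transfer with a low barrier from a hydrogen-bonded starting complex. It weighed against this the cost of separating charge in the gas phase, yet reasoned that the cationic five-coordinate metal fragment and the alkoxide stayed in contact, with O2 in a cradle of H5 and the hydroxyl group, and that the new carbon-hydrogen bond and electrostatic attraction offset the lost carbonyl π bond and metal-hydride bond. The forecaster also judged the vacant site stabilised by the remaining hydride, and it expected a step near thermoneutral, slightly uphill. From so small a barrier and so balanced a step it concluded that the saddle came somewhat early, with C3-H6 still long and Ru6-H6 only a little stretched.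

A: OrbMol v2 aims to copy ωB97M-V/def2-TZVPD, and a small network taught at this level on similar steps corrected the electronic energies. Electronic energies hold no zero-point energy, while a hydrogen moves in this step. The zero is the starting form, with gas-phase electronic energy. The step takes a climb of 6.1 kcal/mol to the saddle point. One arrangement and conformer of the partners was followed, and a lower one is not ruled out. The guess for the barrier, 7.0 kcal/mol, came out 0.9 kcal/mol too high.

B: And the energy of the final form?

A: The second minimum sits 3.4 kcal/mol above the first. The guess for end minus start, 2.0 kcal/mol, was 1.4 kcal/mol too low. That leaves 2.7 kcal/mol for the reverse step. One barrier of the step, forward or back, lies near the error of the method. This is one step of the cycle, from a complex treated as already formed.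

B: What do the moving atoms do at the top of the barrier?

A: C3-H6 is 1.61 Å at the top of the barrier. For C3-H6 in the transition structure the guess stood at 1.68 Å, 0.07 Å too long. Ru6-H6 measures 1.76 Å at the top of the barrier. The guess for Ru6-H6 at the saddle point, 1.86 Å, came out 0.10 Å too long. At the top of the barrier the angle Ru6-H6-C3 comes to 141°.

B: And around O2 and N5?

A: O2···H5 reads 1.79 Å at the top of the barrier. N5-H5 is 1.03 Å at the top of the barrier. The angle N5-H5-O2 is 158° at the top of the barrier. O2-C3 is 1.26 Å at the top of the barrier. Ru6-N5 comes to 2.19 Å at the top of the barrier.

B: What does the final form hold?

A: C3 carries the former H6 and the alkoxide oxygen O2, and ruthenium stands as a cation. At the end H6 still bridges to Ru6, although the drawing gives no bond. At the end H5 is still on N5 and holds O2, and the two ions lie together as a pair.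

B: Are there bond lengths for the two ends?

A: No bond lengths are given for the start and the end, as too few were checked.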